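The reaction `Clc1ccccc1-[c:2]1[n:9][n:6][n:1](-c2ccccc2)[n:8]1>>Clc1ccccc1[C:2]#[N+:8][N-:1]c1ccccc1.[N:9]#[N:6]` requires two bonds to break, C2-N9 and N1-N6, and it joins no pair of atoms that were unconnected on the left.

The step drawn here, read from left to right, is a loss of dinitrogen from a 2-substituted tetrazole to a nitrile imine.

The reactant is a neutral five-membered ring of one carbon and four nitrogens, running C2, N9, N6, N1, N8 and back to C2. Outside the ring, C2 carries a chlorophenyl group whose chlorine stands ortho to the bond to C2. N1 carries an unsubstituted phenyl group, and N6, N8 and N9 have no substituent. Cutting C2-N9 and N1-N6 releases the N6-N9 unit from the ring as one of the two products, dinitrogen, a neutral diatomic molecule drawn with a triple bond between N6 and N9. The other product is an open chain in which N8 stands between C2 and N1. In this chain, C2-N8 is drawn as a triple bond. N8 bears a formal positive charge and N1 a formal negative charge, and the molecule is neutral overall. C2 has two neighbours in the chain, N8 and a carbon of the chlorophenyl group, where it had three in the ring. N1 also has two neighbours in the chain, N8 and a carbon of the phenyl group, where it too had three in the ring.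

The geometries come from B3LYP-D3(BJ)/def2-SVP and stay the same at both levels; the comparison is of electronic energies in the gas phase; by reaction energy is meant the difference between the separate, relaxed molecules of the two sides. This step's reaction energy is 13.3 kcal/mol at B3LYP/def2-SVP and 17.4 kcal/mol at B3LYP-D3(BJ)/def2-SVP: a shift of +4.1 kcal/mol. Over 274 counted steps of this class, the same change of level shifts the reaction energy by +3.6 kcal/mol in the median, by +2.9 kcal/mol to +4.3 kcal/mol in eight of ten; among those counted, this step lies inside that span. For a further step of this class, the estimate of the reaction energy at B3LYP-D3(BJ)/def2-SVP is the value at B3LYP/def2-SVP plus 3.6 kcal/mol, usually to within 0.7 kcal/mol, that span's farthest reach from its median; the margin tells how well the one level can stand in for the other in this class, not how accurate either is. Worked on this step, 13.3 kcal/mol plus 3.6 kcal/mol makes 16.9 kcal/mol; the calculation at B3LYP-D3(BJ)/def2-SVP has 17.4 kcal/mol, 0.5 kcal/mol away, inside the margin.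

How often such an estimate holds was counted on some computed cases of the class; for further cases it may hold less often.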